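When `C[C:7]#[N+:9][S-:2]` meets `FC(F)(F)/[N:4]=[CH:1]/c1ccccc1`, two new bonds have to be made and no atom leaves. C1-N4 drops to a single bond, and C7-N9, drawn as a triple bond in the dipole, is drawn as a double bond in either product. What stays open is which ends find each other. The dipole offers two termini, C7 with its methyl group and S2 with its formal negative charge, while N9 in the middle bears the formal positive charge. The other molecule offers C1, which carries the phenyl group and a hydrogen, and N4, which carries the trifluoromethyl group. Two pairings of these four terminal atoms are possible, so the reaction forks.

In one pairing, drawn as `C[C:7]#[N+:9][S-:2].FC(F)(F)/[N:4]=[CH:1]/c1ccccc1>>C[C:7]1=[N:9][S:2][N:4](C(F)(F)F)[C@H:1]1c1ccccc1`, C7-C1 and S2-N4 form; this is the carbon to dipole carbon path. The carbon to dipole carbon path: this way round is one of two ways in which these two partners could add; calculation alone does not settle which way such partners take in an experiment. In the other pairing, drawn as `C[C:7]#[N+:9][S-:2].FC(F)(F)/[N:4]=[CH:1]/c1ccccc1>>C[C:7]1=[N:9][S:2][C@@H:1](c2ccccc2)[N:4]1C(F)(F)F`, C7-N4 and S2-C1 form; this is the carbon to dipole sulfur path. Each product is a five-membered ring. In the ring of the carbon to dipole carbon path, the sulfur is attached to the nitrogen bearing the trifluoromethyl group, and the phenyl-bearing carbon stands next to the methyl-bearing carbon. In the ring of the carbon to dipole sulfur path, the sulfur is attached to the phenyl-bearing carbon, and the nitrogen bearing the trifluoromethyl group stands next to the methyl-bearing carbon. Both rings keep N9 attached to S2, and both are drawn with the formal charges of the dipole gone. The substituents stay where they were: the methyl group on C7, the phenyl group on C1, the trifluoromethyl group on N4. C1 is a stereocentre in each drawn product, and its ring neighbours are N4 and C7 on the one path, N4 and S2 on the other.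

The two paths thus share their starting molecules and the size of their ring, and they part in the atoms that are joined. Charges are IAO charges and bond orders are Wiberg bond orders in the IAO basis, at B3LYP-D3(BJ)/def2-SVP. Three questions are open. How far have the forming bonds come at each transition state? How high is each barrier? And how is charge spread over the four terminal atoms at each saddle point?

Take the forming bonds path by path. On average the two forming bonds stand at 38% of their change in bond order at the transition state of the carbon to dipole carbon path. On average the two forming bonds stand at 33% of their change in bond order at the transition state of the carbon to dipole sulfur path. The balance between the two forming bonds of a pair has a measure of its own, and the synchronicity at the transition state of the carbon to dipole carbon path, 0.88, is smaller than that at the transition state of the carbon to dipole sulfur path, 0.95. The transition state is early in both paths.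

The next question is the height of each barrier. Barriers are counted from the separated molecules; unless something else is named they are given in electronic energy, in the gas phase, at ωB97M-V/def2-TZVP//B3LYP-D3(BJ)/def2-SVP. In the calculation, going from the carbon to dipole sulfur path to the carbon to dipole carbon path raises the barrier in electronic energy above the separated molecules at ωB97M-V/def2-TZVP//B3LYP-D3(BJ)/def2-SVP in the gas phase by 9.4 kcal/mol, from 3.6 kcal/mol to 13.0 kcal/mol. The carbon to dipole sulfur path is favoured over the carbon to dipole carbon path, of the paths computed. Beside these stands a second comparison, in which the barrier in electronic energy above the separated molecules at B3LYP-D3(BJ)/def2-SVP in the gas phase on the carbon to dipole sulfur path, -1.1 kcal/mol, is lower than that on the carbon to dipole carbon path, 8.7 kcal/mol. The two rings can be set side by side as well, and the reaction energy in electronic energy between the separate, relaxed molecules of the two sides at ωB97M-V/def2-TZVP//B3LYP-D3(BJ)/def2-SVP in the gas phase on the carbon to dipole carbon path, -32.3 kcal/mol, is higher than that on the carbon to dipole sulfur path, -41.2 kcal/mol.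

The last question concerns the four terminal atoms at the saddle points. At the methyl-bearing terminus of the dipole, the charge on C7 at the transition state of the carbon to dipole carbon path, 0.13 e, is more negative than that at the transition state of the carbon to dipole sulfur path, 0.19 e. The atoms of C1-N4 stand at a charge of 0.00 e on C1 at the transition state of the carbon to dipole carbon path and a charge of -0.35 e on N4. The same two atoms stand at a charge of 0.03 e on C1 at the transition state of the carbon to dipole sulfur path and a charge of -0.34 e on N4. At the remaining terminus of the dipole, the charge on S2 at the transition state of the carbon to dipole sulfur path, 0.00 e, is more negative than that at the transition state of the carbon to dipole carbon path, 0.20 e. Does the charge on S2 at the transition state go along with the barrier here? In this pair the lower barrier in electronic energy above the separated molecules at ωB97M-V/def2-TZVP//B3LYP-D3(BJ)/def2-SVP in the gas phase goes with the less positive charge on S2 at the transition state.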